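In the reaction `COC(=O)[N-:9][N+:7](C)=[CH2:6].[CH2:4]=[CH2:3]>>COC(=O)[N:9]1[N:7](C)[CH2:6][CH2:4][CH2:3]1`, the reacting atom N9 carries a methoxycarbonyl group, bonded through its carbonyl carbon, and its neighbour N7 carries a methyl group, while the reacting carbons C6, C4 and C3 each carry two hydrogens. The step drawn here, read from left to right, is a 1,3-dipolar cycloaddition of an azomethine imine to an alkene. The molecule `[CH2:6]=[N+:7](C)[N-:9]C(=O)OC` is overall neutral and has separated formal charges: N9 bears the negative charge and N7 the positive one. N7 is singly bonded to N9 and doubly bonded to the methylene carbon C6. Its partner `[CH2:4]=[CH2:3]` is ethylene, an unsubstituted alkene whose two methylene carbons, C4 and C3, are joined by a double bond. The product `COC(=O)[N:9]1[CH2:3][CH2:4][CH2:6][N:7]1C` has a saturated five-membered ring made up of N9, N7, C6, C4 and C3, and it bears no formal charge. Two new bonds stand on the product side: C6-C4 forms between the methylene end of the first molecule and one carbon of ethylene, and N9-C3 closes the ring. C6-N7 drops to a single bond, and C4-C3 drops to a single bond. No connection between atoms is gone. The energies are electronic, in the gas phase; both levels are run on one set of geometries, from B3LYP-D3(BJ)/def2-SVP; a reaction energy is the difference between the separate, relaxed molecules of the two sides. This step's reaction energy is -51.2 kcal/mol at M06-2X/def2-TZVP and -53.4 kcal/mol at ωB97M-V/def2-TZVP; that is a shift of -2.2 kcal/mol. Over 238 counted steps of this class, the shift has a median of -2.9 kcal/mol, eight of ten from -3.4 kcal/mol to -2.3 kcal/mol; this step, one of those counted, lies over that span. As to a further step of the class, the estimate of the reaction energy at ωB97M-V/def2-TZVP is the value at M06-2X/def2-TZVP less 2.9 kcal/mol, with a margin of 0.6 kcal/mol (how far that span reaches from its median); the margin tells how well the one level can stand in for the other in this class, not how accurate either is. This step by the rule: -51.2 kcal/mol less 2.9 kcal/mol comes to -54.1 kcal/mol, where ωB97M-V/def2-TZVP gives -53.4 kcal/mol, a gap of 0.7 kcal/mol, outside the margin.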